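`O=[c:2]1[o:9][c:8](-c2ccccc2)[n:4][n:5]1-c1cccc(Cl)c1`

Two bonds have to break here, and both belong to one ring: C8-O9 breaks and N5-C2 breaks. No atoms become newly joined in the drawn scheme. The other changes happen between atoms that are already bonded. C8 and N4, joined by a double bond in the ring, end up with a triple bond in the drawn product, and C2 and O9, joined by a single bond in the ring, end up with a double bond in carbon dioxide. Written out for the 3-chlorophenyl member, the step is `O=[c:2]1[o:9][c:8](-c2ccccc2)[n:4][n:5]1-c1cccc(Cl)c1>>O=[C:2]=[O:9].Clc1cccc([N-:5][N+:4]#[C:8]c2ccccc2)c1`.

The ring of the starting material has five atoms. Walking round it from the carbonyl carbon gives C2, O9, C8, N4 and N5. C2 carries the carbonyl oxygen, C8 carries a phenyl ring, and N5 carries the group that varies. Once the two bonds are gone, C2 leaves with its two oxygens as carbon dioxide, `O=C=O`. What stays behind is an open chain of three atoms, N5, N4 and C8, drawn with a negative charge on N5 and a positive charge on N4, as in `Clc1cccc([N-:5][N+:4]#[C:8]c2ccccc2)c1`. Anyone planning this reaction has three plain questions. How high is the climb to the top? What does the structure at the top look like? And how much of either answer moves when the group on N5 is swapped?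

That group is the one thing that differs. The seven groups are 3-chlorophenyl, propyl, isopropyl, 3,5-difluorophenyl, dimethoxymethyl, 4-cyanophenyl and 3-pyridyl. Each is attached straight to N5, a ring atom that is itself one end of a breaking bond. The phenyl ring on C8 and the carbonyl at C2 stay the same from member to member. Sorted as drawn, the groups fall into three sets. Four of them join N5 through a carbon of a six-membered ring. The 3-chlorophenyl ring `O=[c:2]1[o:9][c:8](-c2ccccc2)[n:4][n:5]1-c1cccc(Cl)c1` has its chlorine two ring bonds from that carbon, the 3,5-difluorophenyl ring `O=[c:2]1[o:9][c:8](-c2ccccc2)[n:4][n:5]1-c1cc(F)cc(F)c1` has a fluorine at each of the two such places, the 4-cyanophenyl ring `N#Cc1ccc(-[n:5]2[n:4][c:8](-c3ccccc3)[o:9][c:2]2=O)cc1` has its cyano group straight across from that carbon, and the 3-pyridyl ring `O=[c:2]1[o:9][c:8](-c2ccccc2)[n:4][n:5]1-c1cccnc1` has a ring nitrogen two ring bonds from it. Two others are plain carbon chains: propyl `CCC[n:5]1[n:4][c:8](-c2ccccc2)[o:9][c:2]1=O` runs straight, and isopropyl `CC(C)[n:5]1[n:4][c:8](-c2ccccc2)[o:9][c:2]1=O` branches at the carbon on N5. The dimethoxymethyl group `COC(OC)[n:5]1[n:4][c:8](-c2ccccc2)[o:9][c:2]1=O` stands in a set of its own, with one carbon on N5 that bears two methoxy groups.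

The climb comes up for answer now. The level is ωB97M-V/def2-TZVP//B3LYP-D3(BJ)/def2-SVP in the gas phase and the energies are given in electronic energy, unless something else is named; a barrier is counted from the minimum at the reactant end of the path. Over the seven groups, in rising order of the barrier in electronic energy above the minimum at the reactant end of the path at ωB97M-V/def2-TZVP//B3LYP-D3(BJ)/def2-SVP in the gas phase: the dimethoxymethyl member, 57.1 kcal/mol; the 4-cyanophenyl member, 59.1 kcal/mol, and the 3-pyridyl member, 59.2 kcal/mol, and the 3,5-difluorophenyl member, 59.6 kcal/mol, and the 3-chlorophenyl member, 59.9 kcal/mol, and the isopropyl member, 60.0 kcal/mol, and the propyl member, 60.1 kcal/mol, about the same. The spread of that set comes to a range of 3.0 kcal/mol between the lowest and the highest value of the barrier in electronic energy above the minimum at the reactant end of the path at ωB97M-V/def2-TZVP//B3LYP-D3(BJ)/def2-SVP in the gas phase in the series. A second spread belongs beside it: a range of 2.2 kcal/mol between the lowest and the highest value of the barrier in electronic energy above the minimum at the reactant end of the path at B3LYP-D3(BJ)/def2-SVP in the gas phase in the series.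

Does the reaction energy go along with the barrier in these seven? The end-to-end cost of the split is worth having for each group. For the straight chain, the calculation gives a reaction energy of 49.0 kcal/mol in electronic energy between the minima at the two ends of the path at ωB97M-V/def2-TZVP//B3LYP-D3(BJ)/def2-SVP in the gas phase for the propyl member. The branched chain comes in with a reaction energy of 49.0 kcal/mol in electronic energy between the minima at the two ends of the path at ωB97M-V/def2-TZVP//B3LYP-D3(BJ)/def2-SVP in the gas phase for the isopropyl member. The group with two methoxy groups brings a reaction energy of 43.4 kcal/mol in electronic energy between the minima at the two ends of the path at ωB97M-V/def2-TZVP//B3LYP-D3(BJ)/def2-SVP in the gas phase for the dimethoxymethyl member. Among the ring groups, the one bearing chlorine has a reaction energy of 42.7 kcal/mol in electronic energy between the minima at the two ends of the path at ωB97M-V/def2-TZVP//B3LYP-D3(BJ)/def2-SVP in the gas phase for the 3-chlorophenyl member. With two fluorines on the ring there is a reaction energy of 42.0 kcal/mol in electronic energy between the minima at the two ends of the path at ωB97M-V/def2-TZVP//B3LYP-D3(BJ)/def2-SVP in the gas phase for the 3,5-difluorophenyl member. The ring bearing the cyano group shows a reaction energy of 41.4 kcal/mol in electronic energy between the minima at the two ends of the path at ωB97M-V/def2-TZVP//B3LYP-D3(BJ)/def2-SVP in the gas phase for the 4-cyanophenyl member. With the ring nitrogen comes a reaction energy of 42.8 kcal/mol in electronic energy between the minima at the two ends of the path at ωB97M-V/def2-TZVP//B3LYP-D3(BJ)/def2-SVP in the gas phase for the 3-pyridyl member. Across the series the barrier in electronic energy above the minimum at the reactant end of the path at ωB97M-V/def2-TZVP//B3LYP-D3(BJ)/def2-SVP in the gas phase shows no usable straight-line relation with the reaction energy in electronic energy between the minima at the two ends of the path at ωB97M-V/def2-TZVP//B3LYP-D3(BJ)/def2-SVP in the gas phase.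

Now to the top of the climb itself. For the structure there, bond orders are Wiberg bond orders in the IAO basis, at B3LYP-D3(BJ)/def2-SVP. The transition state is late in all seven members. The bond between the ring nitrogen and the carbonyl carbon is a good place to start, as a length and as a bond order. Looking at N5-C2, in rising order of the length of N5-C2 at the transition state: the isopropyl member, 1.66 Å, and the propyl member, 1.66 Å, and the dimethoxymethyl member, 1.68 Å, about the same; the 3-pyridyl member, 1.76 Å, and the 3,5-difluorophenyl member, 1.78 Å, and the 3-chlorophenyl member, 1.78 Å, and the 4-cyanophenyl member, 1.79 Å, about the same. For N5-C2 again, in rising order of the share of its change in bond order that N5-C2 has made at the transition state: the dimethoxymethyl member, 47%, and the isopropyl member, 47%, and the propyl member, 47%, about the same; the 3-pyridyl member, 53%, and the 3-chlorophenyl member, 54%, and the 3,5-difluorophenyl member, 55%, and the 4-cyanophenyl member, 55%, about the same.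

That leaves C8-O9, the other bond that breaks, and here each group has its own figures. With the propyl group on N5, C8-O9 has made 90% of its change in bond order at the transition state of the propyl member, with C8-O9 measuring 2.48 Å. Moving to the isopropyl group, C8-O9 has made 90% of its change in bond order at the transition state of the isopropyl member, with C8-O9 measuring 2.49 Å. Around the dimethoxymethyl group, C8-O9 has made 88% of its change in bond order at the transition state of the dimethoxymethyl member, with C8-O9 measuring 2.42 Å. Among the ring groups, C8-O9 has made 85% of its change in bond order at the transition state of the 3-chlorophenyl member, with C8-O9 measuring 2.29 Å. Adding a second halogen position in the difluoro ring, C8-O9 has made 85% of its change in bond order at the transition state of the 3,5-difluorophenyl member, with C8-O9 measuring 2.29 Å. Across the cyano-bearing ring, C8-O9 has made 85% of its change in bond order at the transition state of the 4-cyanophenyl member, with C8-O9 measuring 2.27 Å. On the pyridine side, C8-O9 has made 86% of its change in bond order at the transition state of the 3-pyridyl member, with C8-O9 measuring 2.31 Å.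

Which of the two breaking bonds has come further in the branched chain? C8-O9 is further along than N5-C2 at the transition state of the isopropyl member. And among the ring groups, with the cyano group on board? At the transition state of the 4-cyanophenyl member, N5-C2 is less advanced than C8-O9. And with the two methoxy groups? At the transition state of the dimethoxymethyl member, N5-C2 is less advanced than C8-O9.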